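One bond has to be made in `C/[N:1]=[CH:7]/[C:5](C(F)F)=[N+:8]=[N-:9]>>C[n:1]1[cH:7][c:5](C(F)F)[n:8][n:9]1`, and that is N1-N9; no bond on the drawing has to break. On the left, N1 carries a methyl group and is double-bonded to C7, and C7 is joined to C5. C5 carries the difluoromethyl group and the diazo unit, with N8 in the middle, drawn with a plus charge, and N9 at the end, drawn with a minus charge. Joining N1 to the end nitrogen N9 bends the chain back on itself, so a ring forms through N1, C7, C5, N8 and N9. The product is a five-membered ring of three nitrogens and two carbons. The methyl group stays on N1 and the difluoromethyl group stays on C5. N1-C7, C7-C5 and N8-N9 are already there on the left and end up as ring bonds. As drawn, from left to right, this step is a ring closure of an alpha-diazoimine to a 1,2,3-triazole.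

As someone who has to plan around a step like this, I want two things from the calculation. How high is the barrier to closing the ring? And how far does that number shift from one level to another, with the structures held as they are? The saddle point and the minima on both sides were optimised at B3LYP-D3(BJ)/def2-SVP, and every other level here is a single point on those same structures. For the energies that come next, what follows is electronic energy at B3LYP-D3(BJ)/def2-SVP in the gas phase wherever nothing else is named, with each barrier counted from the minimum at the reactant end of the path.

Take the other levels one at a time. In electronic energy in the gas phase, the change from B3LYP-D3(BJ)/def2-SVP to M06-2X/6-31G(d)//B3LYP-D3(BJ)/def2-SVP raises the barrier, counted from the minimum at the reactant end of the path, by 3.2 kcal/mol. Next in line, in electronic energy in the gas phase, the change from B3LYP-D3(BJ)/def2-SVP to ωB97X-D/def2-TZVP//B3LYP-D3(BJ)/def2-SVP raises the barrier, counted from the minimum at the reactant end of the path, by 2.5 kcal/mol. What do the barriers themselves come to? Keeping the structures of the saddle point and of the minima on both sides as B3LYP-D3(BJ)/def2-SVP gave them, the barrier in electronic energy above the minimum at the reactant end of the path in the gas phase is 6.3 kcal/mol at B3LYP-D3(BJ)/def2-SVP, 9.6 kcal/mol at M06-2X/6-31G(d) and 8.9 kcal/mol at ωB97X-D/def2-TZVP.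

That leaves the energy between the open chain and the ring. Going from `C/N=C/C(=[N+]=[N-])C(F)F` to `Cn1cc(C(F)F)nn1`, the calculation arrives at a reaction energy in electronic energy between the minima at the two ends of the path at B3LYP-D3(BJ)/def2-SVP in the gas phase that comes to -24.0 kcal/mol. The same pair of structures has a reaction energy in electronic energy between the minima at the two ends of the path at M06-2X/6-31G(d)//B3LYP-D3(BJ)/def2-SVP in the gas phase that comes to -28.6 kcal/mol. The last of the three is a reaction energy in electronic energy between the minima at the two ends of the path at ωB97X-D/def2-TZVP//B3LYP-D3(BJ)/def2-SVP in the gas phase that comes to -27.4 kcal/mol.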